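The forecaster had the drawn structures of two molecules, the bonds that change, the level and the medium in front of it. It had no number of the calculation: no energy, no length and no charge. The reaction as drawn is `C=C[N:5]=[N+:6]=[N-:1].C[C:3](C)=[CH:4]C1CC1>>C=C[N:5]1[N:6]=[N:1][C:3](C)(C)[C@H:4]1C1CC1`.

As drawn, from left to right, this step is a 1,3-dipolar cycloaddition of an azide to an alkene.

Partner A is `C=C[N:5]=[N+:6]=[N-:1]`, which bears N1, N5 and N6, and partner B is `C[C:3](C)=[CH:4]C1CC1`, which bears C3 and C4. In partner A, the three nitrogens form a chain with N6 in the middle. N5 carries the vinyl group at one end of that chain, and N1 stands bare at the other. In partner B, C3 bears two methyl groups and no hydrogen, while C4 bears one hydrogen and the cyclopropyl ring. N5-C4 and N1-C3 form, so a ring closes. The ring of the product holds five atoms: N5, N6, N1, C3 and C4.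

How high should the barrier be? The forecaster reasoned that the vinyl group on N5 would conjugate with the azide and would make it somewhat less reactive. It also expected the barrier to go up at C3, since the forming bond would have to approach a fully substituted carbon. The forecaster concluded with one figure for the barrier in electronic energy.

How long should the two forming bonds be at the transition state? The forecaster pictured one concerted but uneven act. The forecaster expected N5-C4 to be the shorter bond, since C4 would be the less substituted carbon. It expected N1-C3 to stay the longer one at the carbon with two methyl groups. The forecaster gave each bond a length of its own.

And where on the path should the transition state stand? The forecaster concluded that it would be central, midway along the path.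

Now the calculation, beginning with the shape of the saddle point. The calculation locates a saddle point with a single imaginary frequency of 337i cm-1, and the path has a single stage. In the motion of that mode, N5-C4 makes up 35% of the stretching of the two forming bonds in the imaginary mode, and N1-C3 makes up 65% of the stretching of the two forming bonds in the imaginary mode.

What are the two distances there? The optimised structure has N5-C4 at 2.23 Å at the transition state. The forecast of 2.15 Å for N5-C4 is 0.08 Å shorter than the calculated value and counts as a hit. At the other end of the azide stands N1-C3 at 2.12 Å. The forecast of 2.35 Å for N1-C3 is 0.23 Å longer than the calculated value. The forecast that N5-C4 would be the shorter forming bond does not hold: N1-C3 is the shorter one at the transition state. For scale, the closed ring shows N5-C4 at 1.47 Å at the product end of the path and N1-C3 at 1.50 Å.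

How far have the bonds come at that point? The charges are IAO charges and the bond orders are of Wiberg's kind, in the IAO basis, at B3LYP-D3(BJ)/def2-SVP. In these terms the saddle point carries a bond order of 0.28 for N5-C4 at the transition state and a bond order of 0.35 for N1-C3. The bonds already in place show a bond order of 1.37 for N5-N6, a bond order of 1.47 for C4-C3 and a bond order of 2.08 for N6-N1. Measured along each new bond, N5-C4 stands at 29% of its change in bond order, and N1-C3 stands at 37% of its change in bond order. On average the two forming bonds stand at 33% of their change in bond order, with a synchronicity of 0.88 at the transition state. The blind forecast that the transition state would be central does not hold: the transition state is early.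

Do the atoms of the new bonds carry different charges on the way? N5 goes from a charge of -0.25 e on N5 at the reactant end of the path to a charge of -0.20 e on N5 at the transition state. Its bonding mate C4 goes from a charge of -0.16 e on C4 at the reactant end of the path to a charge of -0.09 e on C4 at the transition state. At the other new bond, N1 goes from a charge of -0.16 e on N1 at the reactant end of the path to a charge of -0.17 e on N1 at the transition state. Its mate C3 goes from a charge of 0.01 e on C3 at the reactant end of the path to a charge of 0.03 e on C3 at the transition state.

What does it cost to bring the two molecules into this shape? The level is ωB97M-V/def2-TZVP//B3LYP-D3(BJ)/def2-SVP in the gas phase, the energies are given in electronic energy and a barrier is counted from the separated molecules, unless something else is named. Among the frontier orbitals, the gap from the HOMO of partner B to the LUMO of partner A at B3LYP-D3(BJ)/def2-SVP, 4.9 eV, is smaller than the gap from the HOMO of partner A to the LUMO of partner B at B3LYP-D3(BJ)/def2-SVP, 7.3 eV. For the reshaping of the molecules, the electronic distortion energy of partner B at B3LYP-D3(BJ)/def2-SVP in the gas phase, 9.4 kcal/mol, is smaller than that of partner A, 22.5 kcal/mol. Against that cost stands an electronic interaction energy of -17.7 kcal/mol between the two distorted partners at the transition state at B3LYP-D3(BJ)/def2-SVP in the gas phase.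

Where does the step end? The calculation closes it with a -32.5 kcal/mol reaction energy in electronic energy between the separate, relaxed molecules of the two sides at ωB97M-V/def2-TZVP//B3LYP-D3(BJ)/def2-SVP in the gas phase.

How high, then, is the barrier? With the saddle point and the minima on both sides kept as optimised at B3LYP-D3(BJ)/def2-SVP, the barrier in electronic energy above the separated molecules in the gas phase comes to 14.1 kcal/mol at B3LYP-D3(BJ)/def2-SVP, 14.6 kcal/mol at PBE0-D3(BJ)/def2-SVP, 18.6 kcal/mol at ωB97X-D/def2-SVP, 22.8 kcal/mol at ωB97X-D/def2-TZVP and 20.8 kcal/mol at ωB97M-V/def2-TZVP. The blind forecast of 22.0 kcal/mol for the barrier in electronic energy above the separated molecules at ωB97M-V/def2-TZVP//B3LYP-D3(BJ)/def2-SVP in the gas phase lies 1.2 kcal/mol over the calculated value and counts as a hit.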